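In `O=[S:5]1(=O)[CH2:4][CH:2]=[CH:8][C@@H:6]1Br>>O=[S:5]=O.Br/[CH:6]=[CH:8]/[CH:2]=[CH2:4]` the bonds that have to break are C4-S5 and C6-S5, and no bond has to be made between two atoms that were apart. Every carbon-carbon link of the product already stands in `O=[S:5]1(=O)[CH2:4][CH:2]=[CH:8][C@@H:6]1Br`. That starting material is a five-membered ring of S5, C4, C2, C8 and C6. S5 carries two oxygens, each drawn with a double bond, and it keeps both across the arrow. C4 is a methylene joined to sulfur. C6, the other carbon on sulfur, carries the bromine and a hydrogen, and it is the stereocentre of the molecule. C2 and C8 are the alkene carbons of the ring, with C2 joined to C4 and C8 joined to C6.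

With C4-S5 and C6-S5 gone, the ring is open, and S5 leaves with its two oxygens as sulfur dioxide, `O=S=O`. One molecule goes in and two come out. The four carbons stay in one chain, and C4 and C6 each give up a bond to sulfur, so the bonding along the chain has to be redrawn. C4-C2 rises to a double bond. C8-C6 rises to a double bond. C2-C8, the double bond of the ring, drops to a single bond.

What remains is the diene `[CH2:4]=[CH:2]/[CH:8]=[CH:6]/Br`, with C4 as its terminal methylene and the bromine on C6 at the far end of the chain. As drawn, the bromine and C2 stand on opposite sides of C8-C6. In the diene C6 is an alkene carbon, and the stereocentre is gone. The carbon-bromine bond stays in place through all of this, and so do the carbon-hydrogen bonds.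

Each number in a solvent rests on single points at the gas-phase geometries, in electronic energy at B3LYP-D3(BJ)/def2-SVP, and is set against the gas phase; the barrier is counted from the minimum at the reactant end of the path; up to 0.5 kcal/mol counts as about the same. The calculation finds a barrier of 17.9 kcal/mol in the gas phase. In acetonitrile the conductor-like model raises the barrier by 1.6 kcal/mol and SMD raises it by 1.5 kcal/mol. In toluene the conductor-like model raises the barrier by 0.9 kcal/mol and SMD raises it by 0.7 kcal/mol. Acetonitrile leaves the barrier 0.7 kcal/mol above where toluene leaves it, both in the conductor-like model. Charges are IAO charges. The labelled atoms are the five ring atoms as drawn, S5, C4, C2, C8 and C6, where C4-S5 and C6-S5 break, C4-C2 and C8-C6 rise to double bonds, and C2-C8 drops to a single bond. Signs aside, the labelled atoms bear 0.53 e less charge at the transition state than at the reactant end of the path. Take 100 steps computed alike whose labelled atoms bear over 0.10 e less charge, signs aside, at the transition state: acetonitrile in the conductor-like model lowers the barrier in 31 of them, leaves it about the same in 36 and raises it in 33; this step is among the 33 with the higher barrier; in SMD acetonitrile raises this step's barrier. On the same geometries the more reliable ωB97M-V/def2-TZVP gives this step a gas-phase barrier of 31.3 kcal/mol.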